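Draw the two molecules and the choice is plain. In the azoxy compound `C/[N:4]=[N+:3](/C)[O-:8]` a methyl group sits on N4 and another on N3, while O8 carries no group at all. In propyne, `C[C:6]#[CH:5]`, C6 carries a methyl group and C5 carries a hydrogen. The two ends of the azoxy unit that can take up new bonds are N4 and O8, and the two atoms on offer are the alkyne carbons.

That gives a fork with two ways to pair them. On the path named substituted carbon at nitrogen, the reaction is `C/[N:4]=[N+:3](/C)[O-:8].C[C:6]#[CH:5]>>C[N:4]1[N:3](C)[O:8][CH:5]=[C:6]1C`. N4-C6 and O8-C5 form, and the product is `C[C:6]1=[CH:5][O:8][N:3](C)[N:4]1C`. The methyl-bearing carbon ends up bonded to the methylated N4, and the carbon with the hydrogen ends up bonded to O8. On the path named substituted carbon at oxygen, the reaction is `C/[N:4]=[N+:3](/C)[O-:8].C[C:6]#[CH:5]>>C[N:4]1[N:3](C)[O:8][C:6](C)=[CH:5]1`. Here N4-C5 and O8-C6 form, and the product is `C[C:6]1=[CH:5][N:4](C)[N:3](C)[O:8]1`. Both products are five-membered rings, with the same atoms in them. On either path N4-N3 drops to a single bond and the triple bond of propyne drops to a double bond. The only difference is which alkyne carbon meets which end.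

A forecaster looking only at the structures would sort the two pairings like this. The forecaster reasoned that O8 would be the electron-rich end and N4 the electron-poor end. It reasoned that propyne should hold its largest filled-orbital coefficient on C5, and that matching the large coefficients should pair N4 with C5 and O8 with C6. The forecaster argued that the methyl on C6 would stand too close to the methyl on N4 if those two atoms bonded, while the bare O8 should take the methyl-bearing carbon with ease. The forecaster expected that the substituted carbon at oxygen path would have the lower barrier, and it guessed a figure for the gap.

What follows is electronic energy at ωB97M-V/def2-TZVP on geometries from B3LYP-D3(BJ)/def2-SVP in the gas phase wherever nothing else is named, with each barrier counted from the separated molecules. Concerning the direction, the blind forecast that the substituted carbon at oxygen path would have the lower barrier holds: the barrier in electronic energy above the separated molecules at ωB97M-V/def2-TZVP//B3LYP-D3(BJ)/def2-SVP in the gas phase on the substituted carbon at nitrogen path, 29.4 kcal/mol, is higher than that on the substituted carbon at oxygen path, 28.0 kcal/mol. The blind forecast of 2.5 kcal/mol for the gap by which the substituted carbon at oxygen path would lie below the other, both barriers taken in electronic energy above the separated molecules at ωB97M-V/def2-TZVP//B3LYP-D3(BJ)/def2-SVP in the gas phase, came out 1.1 kcal/mol too large, which counts as a hit.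

Now to the transition states themselves, where the question is how far each new bond has come. Each path passes through a transition state in which the reacting atoms form a ring of five atoms: N4, N3, O8 and the two alkyne carbons. By bond order is meant the Wiberg bond order in the IAO basis, by charge the IAO charge, at B3LYP-D3(BJ)/def2-SVP. N4-C6 has covered 38% of the way to its product bond order at the transition state of the substituted carbon at nitrogen path, and O8-C5 has covered 39% of the way to its product bond order. O8-C5 and N4-C6 are about equally far along at the transition state of the substituted carbon at nitrogen path. Turning to the other pairing, N4-C5 has covered 41% of the way to its product bond order at the transition state of the substituted carbon at oxygen path, and O8-C6 has covered 35% of the way to its product bond order. The transition state is early in both paths.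

Both paths run on to their rings, and the energy of each ring against the starting molecules is worth a look. The reaction energy in electronic energy between the separate, relaxed molecules of the two sides at ωB97M-V/def2-TZVP//B3LYP-D3(BJ)/def2-SVP in the gas phase on the substituted carbon at nitrogen path, -31.1 kcal/mol, is higher than that on the substituted carbon at oxygen path, -33.1 kcal/mol.

Back at the two transition states, the barrier in electronic energy above the separated molecules at ωB97M-V/def2-TZVP//B3LYP-D3(BJ)/def2-SVP in the gas phase of the substituted carbon at nitrogen path lies 1.4 kcal/mol above that of the substituted carbon at oxygen path. The substituted carbon at oxygen path is favoured over the substituted carbon at nitrogen path, of the paths computed.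

What sets the two transition states apart in their charges? Start with the nitrogen end of the azoxy unit, where the charge on N4 at the transition state of the substituted carbon at oxygen path, -0.20 e, and that at the transition state of the substituted carbon at nitrogen path, -0.21 e, are about the same. At the oxygen end, the charge on O8 at the transition state of the substituted carbon at oxygen path, -0.41 e, is more negative than that at the transition state of the substituted carbon at nitrogen path, -0.38 e. On the alkyne side stand C6 with a charge of -0.04 e at the transition state of the substituted carbon at nitrogen path and C5 with a charge of -0.16 e. The other pairing has C5 with a charge of -0.24 e at the transition state of the substituted carbon at oxygen path and C6 with a charge of 0.04 e.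

One more pair of barriers belongs to these same two structures: the barrier in electronic energy above the separated molecules at B3LYP-D3(BJ)/def2-SVP in the gas phase on the substituted carbon at oxygen path, 22.9 kcal/mol, is lower than that on the substituted carbon at nitrogen path, 24.0 kcal/mol.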